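`C[C:7](=[O:4])[N:1](c1ccc(F)cc1)[SiH3:8]`

N1 carries three groups: a silyl group through Si8, a para-fluorophenyl ring, and the acetyl carbon C7. C7 in turn bears a methyl group and a double bond to O4, so O4 stands two bonds from N1 and three from Si8. The reaction as drawn is `C[C:7](=[O:4])[N:1](c1ccc(F)cc1)[SiH3:8]>>C/[C:7]([O:4][SiH3:8])=[N:1]\c1ccc(F)cc1`. As drawn, from left to right, this step is a 1,3-shift of a silyl group from nitrogen to oxygen. In the drawn structures Si8-O4 forms and Si8-N1 breaks, while N1-C7 rises to a double bond and C7-O4 drops to a single bond.

From these structures one would expect a substitution at silicon, but the forecaster mistakenly had O4 attacking Si8 from the face opposite the departing N1; the tether through C7 holds O4 on the same side as N1. The forecaster pictured silicon in a pentacoordinate arrangement during the passage. The forecaster reasoned that silicon should tolerate such expanded coordination, so that Si8-O4 could be substantially formed before Si8-N1 would be fully broken. The two bond changes were therefore expected to be tightly coupled, with Si8-O4 slightly ahead, in a single passage over one transition state. The forecaster argued that the para-fluorophenyl ring should draw lone-pair density from N1 and make nitrogen a better leaving group, which would lower the barrier. The forecaster expected the methyl group on C7 to help O4 act as a nucleophile. The hydrogens on silicon were expected to put no obstacle in the way of O4. The product should lie close to the reactant in energy, perhaps slightly above, and that should place the transition state roughly midway, neither clearly early nor clearly late.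

For the numbers along the path, the level is B3LYP-D3(BJ)/def2-SVP in the gas phase and the energies are given in electronic energy, unless something else is named; a barrier is counted from the minimum at the reactant end of the path. By bond order is meant the Wiberg bond order in the IAO basis, by charge the IAO charge. Where does the transition state lie? The transition state comes at 45% of the stretch of the path in which the bonds change. Looking at Si8-O4 and Si8-N1 there, at 45% of the stretch of the path in which the bonds change the electronic energy at B3LYP-D3(BJ)/def2-SVP in the gas phase is 12.5 kcal/mol above the minimum at the reactant end of the path, with Si8-O4 at 1.94 Å (bond order 0.45), Si8-N1 at 2.04 Å (0.46). The blind forecast that the transition state would be central holds: the two forming and breaking bonds have made 52% of their change in bond order at the transition state, on average: by that measure (under 40% early, over 60% late) it is central; where it lies on the way, in per cent of the stretch, is another measure. The climb to this saddle point comes out as a barrier in electronic energy above the minimum at the reactant end of the path at ωB97M-V/def2-TZVP//B3LYP-D3(BJ)/def2-SVP in the gas phase that comes to 11.0 kcal/mol. Beside it stands a barrier in electronic energy above the minimum at the reactant end of the path at B3LYP-D3(BJ)/def2-SVP in the gas phase that comes to 12.5 kcal/mol. The blind forecast of 25.0 kcal/mol for the barrier in electronic energy above the minimum at the reactant end of the path at B3LYP-D3(BJ)/def2-SVP in the gas phase came out 12.5 kcal/mol too high.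

Do the two bonds at silicon change together or one after the other? The blind forecast that Si8-O4 would change before Si8-N1 along the path stays open: the calculation does not settle it. As for the form of the path, the forecast that the path would run in one stage holds: the path runs in one stage. Turning back to Si8-O4 and Si8-N1, at 100% of the stretch of the path in which the bonds change the electronic energy at B3LYP-D3(BJ)/def2-SVP in the gas phase is 4.7 kcal/mol above the minimum at the reactant end of the path, with Si8-O4 at 1.74 Å (bond order 0.70), Si8-N1 at 2.56 Å (0.12). The calculation finds a 3.0 kcal/mol reaction energy in electronic energy between the minima at the two ends of the path at B3LYP-D3(BJ)/def2-SVP in the gas phase.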